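Read from the structures as drawn, the step is `C[N@+:8](c1ccc(Cl)cc1)([CH2:7][C:1]#[CH:4])[O-:3]>>C[N:8](c1ccc(Cl)cc1)[O:3][CH:4]=[C:1]=[CH2:7]`. The step drawn here, read from left to right, is a [2,3] shift of propargylamine N-oxides to O-allenyl hydroxylamines.

In the reactant, N8 carries a formal positive charge and four different groups: a methyl group, a phenyl ring with chlorine para to N8, the oxygen O3, and the methylene carbon C7. O3 carries the formal negative charge and has no other neighbour. C7 joins N8 to C1, and C1 is joined by a triple bond to C4, the alkyne end, which bears one hydrogen. The reacting atoms make up one chain, O3, N8, C7, C1, C4, with O3 and C4 at its two ends. One bond forms, C4-O3, and one breaks, C7-N8. In the same step, C1-C7 rises to a double bond, and C4-C1 goes from a triple bond to a double bond. The product has a new carbon-oxygen bond and an allene unit of C4, C1 and C7: C7 is now a methylene end, C4 bears O3 and its hydrogen, and O3 bridges C4 and a neutral, three-coordinate N8.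

In this class one molecule passes through the saddle point; its barriers here are measured from the reactant at its lowest located minimum, at B3LYP-D3(BJ)/def2-SVP, on that level's own geometries and harmonic frequencies, the gas ideal at 1 atm, 298.15 K. From electronic to Gibbs free energy a barrier adds three changes: zero-point energy, thermal enthalpy, and entropy times minus the temperature. A correction of -2.1 kcal/mol leads from this step's barrier of 12.7 kcal/mol in electronic energy to 10.6 kcal/mol in free energy. By itself the entropy term is -0.4 kcal/mol: on one molecule's way to the saddle point, translation and nearly all rotation stay as they were. The class is counted over 36 steps: their median correction is -1.8 kcal/mol, and four in five of them fall between -2.1 kcal/mol and -0.8 kcal/mol; the step told here lies at the lower end of that range. With 1.8 kcal/mol taken off, the electronic barrier met the barrier in free energy within 1.0 kcal/mol in at least four of five counted steps; the same serves for a further step of the class. Here: 10.9 kcal/mol with the median correction, 10.6 kcal/mol by the calculation: 0.3 kcal/mol apart, inside the margin.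

How often such an estimate holds was counted on some computed cases of the class; for further cases it may hold less often.

B3LYP-D3(BJ)/def2-SVP puts this step's electronic barrier too low: on the same geometries ωB97M-V/def2-TZVP gives 22.7 kcal/mol.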